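Look at what sits on the reacting atoms in `CC[C:9]([CH:3]=[CH2:6])=[CH2:8].FC[CH:2]=[O:1]>>CC[C:9]1=[CH:3][CH2:6][O:1][C@H:2](CF)[CH2:8]1`. In the diene, C9 carries an ethyl group and stands next to the methylene end C8. C3 carries a hydrogen and leads to the other methylene end, C6. In the other partner, the carbonyl carbon C2 bears a fluoromethyl group and a hydrogen, and its double bond runs to O1.

As drawn, from left to right, this step is a hetero-Diels-Alder reaction of a diene with a heterodienophile.

What must change in the drawing? Two bonds form, C8-C2 and C6-O1, and the product holds a ring of six atoms. C9-C3 rises to a double bond, while C8-C9, C3-C6 and C2-O1 each drop to a single bond.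

What would you expect for the barrier? The forecaster reasoned that the fluoromethyl group should make C2 more electrophilic and lower the barrier. It reasoned that the ethyl group should raise the diene's donor level slightly. The forecaster judged that a carbonyl partner should react less readily than an activated alkene, but that fluorine should assist.

And the energy of the whole step? The forecaster expected two pi bonds to be traded for two sigma bonds in a downhill exchange. It reasoned that the strong carbonyl pi bond should make the release less than in an all-carbon cycloaddition.

For the energies that follow, unless something else is named, an energy here is an electronic energy at ωB97M-V/def2-TZVP on geometries from B3LYP-D3(BJ)/def2-SVP in the gas phase and a barrier is counted from the separated molecules. How high is the pass? The calculation gives a barrier that comes to 20.3 kcal/mol above the separated molecules, in electronic energy at ωB97M-V/def2-TZVP//B3LYP-D3(BJ)/def2-SVP in the gas phase. The blind forecast of 23.0 kcal/mol for the barrier in electronic energy above the separated molecules at ωB97M-V/def2-TZVP//B3LYP-D3(BJ)/def2-SVP in the gas phase lies 2.7 kcal/mol over the calculated value.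

You can quote that same saddle point in other kinds of energy. Bring in the vibrations and it shows a barrier that comes to 22.6 kcal/mol above the separated molecules, in electronic energy with zero-point energy at ωB97M-V/def2-TZVP//B3LYP-D3(BJ)/def2-SVP in the gas phase. The enthalpy of activation is the enthalpy of the transition state minus that of the starting point, with zero-point and thermal energy included. For this step you read a barrier that comes to 21.6 kcal/mol above the separated molecules, in enthalpy at ωB97M-V/def2-TZVP//B3LYP-D3(BJ)/def2-SVP in the gas phase. What about free energy? Here you meet a barrier that comes to 36.0 kcal/mol above the separated molecules, in free energy (harmonic, 1 atm) at ωB97M-V/def2-TZVP//B3LYP-D3(BJ)/def2-SVP in the gas phase. And the low modes? Their treatment leaves you with a barrier that comes to 36.2 kcal/mol above the separated molecules, in free energy (low modes after Grimme, 1 atm) at ωB97M-V/def2-TZVP//B3LYP-D3(BJ)/def2-SVP in the gas phase. What of the standard state? You have a barrier that comes to 34.1 kcal/mol above the separated molecules, in free energy (harmonic, 1 M) at ωB97M-V/def2-TZVP//B3LYP-D3(BJ)/def2-SVP in the gas phase, and beside it a barrier that comes to 34.4 kcal/mol above the separated molecules, in free energy (low modes after Grimme, 1 M) at ωB97M-V/def2-TZVP//B3LYP-D3(BJ)/def2-SVP in the gas phase.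

From where do you count? Two partners offer two zeros: the separated molecules and the complex that they form. Counted from the complex of the two partners the barrier in electronic energy at B3LYP-D3(BJ)/def2-SVP in the gas phase is 4.8 kcal/mol higher than counted from the separated molecules. Keep basis-set superposition in mind: with a double-zeta basis, partners that sit close use each other's basis functions, so the complex and the saddle point both come out a few kcal/mol too low relative to the separated molecules.

Now take the complex itself as your zero. Counted this way, the saddle point stands at a barrier that comes to 22.9 kcal/mol above the complex of the two partners, in electronic energy at ωB97M-V/def2-TZVP//B3LYP-D3(BJ)/def2-SVP in the gas phase. Its free-energy counterpart is a barrier that comes to 27.4 kcal/mol above the complex of the two partners, in free energy (harmonic, 1 atm) at ωB97M-V/def2-TZVP//B3LYP-D3(BJ)/def2-SVP in the gas phase.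

Where does the step lead? The path shows a -25.5 kcal/mol reaction energy between the minima at the two ends of the path, in electronic energy at B3LYP-D3(BJ)/def2-SVP in the gas phase. It also shows a -26.7 kcal/mol reaction energy between the minima at the two ends of the path, in electronic energy at ωB97M-V/def2-TZVP//B3LYP-D3(BJ)/def2-SVP in the gas phase. The two sides have a -30.7 kcal/mol reaction energy between the separate, relaxed molecules of the two sides, in electronic energy at ωB97M-V/def2-TZVP//B3LYP-D3(BJ)/def2-SVP in the gas phase. The blind forecast of -27.0 kcal/mol for the reaction energy in electronic energy between the separate, relaxed molecules of the two sides at ωB97M-V/def2-TZVP//B3LYP-D3(BJ)/def2-SVP in the gas phase lies 3.7 kcal/mol over the calculated value.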